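`[Cl-:3].C[CH2:2][N+:1](C)(C)C`

Every member begins with a cation in which N1 has four carbon neighbours. Three of them are methyl groups, and the fourth is a methylene carbon, C2, the reacting carbon. The attacking partner is the free chloride ion `[Cl-:3]`, with Cl3 as its label. The ethyl member shows the reaction as drawn: `[Cl-:3].C[CH2:2][N+:1](C)(C)C>>C[CH2:2][Cl:3].C[N:1](C)C`. Two bonds change in each member: Cl3-C2 forms and C2-N1 breaks. The amine that leaves is the same each time, `CN(C)C`, and the other product is a chloride that keeps the varied group. As drawn, a cation and an anion go in and two neutral molecules come out.

Where do the members differ? They differ in what is attached to C2 on the side away from N1. In the ethyl member, `C[CH2:2][N+:1](C)(C)C`, the neighbour of C2 is a methyl group, a saturated carbon. In the propargyl member, `C#C[CH2:2][N+:1](C)(C)C`, C2 is joined directly to a carbon-carbon triple bond, and that triple bond ends in a hydrogen. The two benzyl members are `C[N+:1](C)(C)[CH2:2]c1ccc(F)cc1` and `C[N+:1](C)(C)[CH2:2]c1ccc(C#N)cc1`. In both, C2 is joined directly to a benzene ring. The ring position opposite that attachment carries fluorine in the 4-fluorobenzyl member and a cyano group in the 4-cyanobenzyl member. Neither substituent is bonded to a reacting atom. The drawn structures thus give three groups: a saturated neighbour on C2, a triple bond on C2, and a substituted benzene ring on C2.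

What should these differences do to the barrier? The forecaster reasoned that an unsaturated neighbour should lower it substantially because the orbital developing on C2 could overlap with the neighbouring pi system and spread the charge gathering there. With no such overlap on offer, the ethyl member would have the highest barrier by a clear margin. The forecaster argued that the triple bond of the propargyl member should help through conjugation and through inductive withdrawal. The propargyl member was still expected to stand above the two benzyl members because a single alkyne should stabilize the flattened carbon less than a benzene ring would. The forecaster thought that negative character would gather on C2 and the ring relative to the cationic reactant. It reasoned that an electron-withdrawing group on the ring should therefore stabilize the transition state. The para cyano group was expected to absorb that charge well. Fluorine should help less because it would withdraw inductively but donate weakly. The barriers would thus rise in the order 4-cyanobenzyl member, 4-fluorobenzyl member, propargyl member, ethyl member.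

How high does each barrier stand? Energies are given in electronic energy at ωB97M-V/def2-TZVP//B3LYP-D3(BJ)/ma-def2-SVP (with p functions on hydrogen) in a conductor-like polarizable continuum model of acetonitrile and a barrier is counted from the separated molecules, unless something else is named; the geometries were optimised in that medium too. For the ordering of the four, the blind forecast that the barriers would rise in the order the 4-cyanobenzyl member, the 4-fluorobenzyl member, the propargyl member and the ethyl member holds as far as the calculation tells them apart: in rising order of the barrier in electronic energy above the separated molecules at ωB97M-V/def2-TZVP//B3LYP-D3(BJ)/ma-def2-SVP (with p functions on hydrogen) in a conductor-like polarizable continuum model of acetonitrile: the 4-cyanobenzyl member, 28.6 kcal/mol, and the 4-fluorobenzyl member, 29.1 kcal/mol, about the same; the propargyl member, 31.7 kcal/mol; the ethyl member, 34.1 kcal/mol. The spread comes out as a range of 5.5 kcal/mol between the lowest and the highest value of the barrier in electronic energy above the separated molecules at ωB97M-V/def2-TZVP//B3LYP-D3(BJ)/ma-def2-SVP (with p functions on hydrogen) in a conductor-like polarizable continuum model of acetonitrile in the series. Beside it stands a range of 7.0 kcal/mol between the lowest and the highest value of the barrier in electronic energy above the separated molecules at B3LYP-D3(BJ)/ma-def2-SVP (with p functions on hydrogen) in a conductor-like polarizable continuum model of acetonitrile in the series.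

Does the reaction energy go along with the barrier across these four? In rising order of the reaction energy in electronic energy between the separate, relaxed molecules of the two sides at ωB97M-V/def2-TZVP//B3LYP-D3(BJ)/ma-def2-SVP (with p functions on hydrogen) in a conductor-like polarizable continuum model of acetonitrile: the 4-cyanobenzyl member, 18.8 kcal/mol, and the ethyl member, 19.6 kcal/mol, and the propargyl member, 19.7 kcal/mol, and the 4-fluorobenzyl member, 19.8 kcal/mol, about the same.

What do the structures at the saddle point look like? Two distances describe each one, Cl3-C2 and C2-N1. The optimised structures have 2.30 Å for Cl3-C2 and 2.33 Å for C2-N1 at the transition state of the ethyl member. Next comes 2.28 Å for Cl3-C2 and 2.43 Å for C2-N1 at the transition state of the 4-fluorobenzyl member. Then there is 2.27 Å for Cl3-C2 and 2.37 Å for C2-N1 at the transition state of the 4-cyanobenzyl member. Beside these stands 2.26 Å for Cl3-C2 and 2.34 Å for C2-N1 at the transition state of the propargyl member.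

Does the C2-N1 distance at the transition state go along with the barrier?

Among the four members, in every pair that differs in both, the lower barrier in electronic energy above the separated molecules at ωB97M-V/def2-TZVP//B3LYP-D3(BJ)/ma-def2-SVP (with p functions on hydrogen) in a conductor-like polarizable continuum model of acetonitrile goes with the longer C2-N1 distance at the transition state; in two further pairs the barrier differs though that distance does not.

Bond orders are the next thing to look at. Bond orders are Wiberg bond orders in the IAO basis, at B3LYP-D3(BJ)/ma-def2-SVP (with p functions on hydrogen). They allow each of the two changing bonds to be followed from the reactant side to the product side, member by member. Cl3-C2 has made 53% of its change in bond order at the transition state of the ethyl member, and C2-N1 has made 71% of its change in bond order. Cl3-C2 has made 55% of its change in bond order at the transition state of the 4-fluorobenzyl member, and C2-N1 has made 79% of its change in bond order. Cl3-C2 has made 54% of its change in bond order at the transition state of the 4-cyanobenzyl member, and C2-N1 has made 76% of its change in bond order. Cl3-C2 has made 55% of its change in bond order at the transition state of the propargyl member, and C2-N1 has made 75% of its change in bond order.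

Where, then, does the saddle point stand along the path? The transition state is late in all four members.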